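`Clc1ccc([N:4]=[N+:6]=[N-:5])cc1.CN(C)C(=O)[C:7]#[N:3]`

Let me read the drawing. On one side stands an azide, and its chain of three nitrogens hangs on a benzene ring that carries a chlorine atom across from it. N4 is the nitrogen bonded to that ring. N6 is the middle nitrogen, with a formal plus charge. N5 is the terminal nitrogen, with a formal minus charge. On the other side stands a small molecule with a dimethylamide group. Its carbonyl carbon bears the cyano group. C7 is the cyano carbon, so it sits next to the carbonyl. N3 is the cyano nitrogen, and C7 is its one neighbour. C7-N3 is drawn as a triple bond.

Here is the step as drawn: `Clc1ccc([N:4]=[N+:6]=[N-:5])cc1.CN(C)C(=O)[C:7]#[N:3]>>CN(C)C(=O)[c:7]1[n:4](-c2ccc(Cl)cc2)[n:6][n:5][n:3]1`.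

Now I compare the two sides. Two bonds form, N4-C7 and N5-N3. N4-C7 ties the ring-bearing nitrogen to the cyano carbon. N5-N3 ties the terminal nitrogen to the cyano nitrogen. The product holds a five-membered ring of four nitrogens and one carbon. N4 bears the chlorinated ring in the product, and C7 bears the carbonyl.

The step drawn here, read from left to right, is a 1,3-dipolar cycloaddition of an organic azide to a cyano group.

The path runs in one stage. Three things are open for me: where the transition state lies, how high it stands, and how far the forming bonds have come there. I fix my terms now. Unless something else is named, an energy here is an electronic energy at B3LYP-D3(BJ)/def2-SVP in the gas phase and a barrier is counted from the complex of the two partners. By bond order is meant the Wiberg bond order in the IAO basis, by charge the IAO charge.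

I watch N4-C7 and N5-N3 along the path. The point at 27% of the stretch of the path in which the bonds change has an electronic energy at B3LYP-D3(BJ)/def2-SVP in the gas phase of 22.9 kcal/mol above the complex of the two partners, with 2.09 Å for N4-C7 (bond order 0.23), 2.21 Å for N5-N3 (0.21).

Where does the transition state lie? The transition state is reached at 42% of the stretch of the path in which the bonds change.

How high does it stand? The calculation gives a barrier that comes to 26.0 kcal/mol above the complex of the two partners, in electronic energy at B3LYP-D3(BJ)/def2-SVP in the gas phase. Beside it stands a barrier that comes to 29.0 kcal/mol above the complex of the two partners, in electronic energy at ωB97M-V/def2-TZVP//B3LYP-D3(BJ)/def2-SVP in the gas phase.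

How far have the two forming bonds come at that point? At the transition state the two forming bonds stand, on average, at 31% of their change in bond order; under 40% counts as early and over 60% as late, so it is early; the per cent of the stretch measures something else, the place on the way.

I stay with N4-C7 and N5-N3 and move on along the path. The point at 49% of the stretch of the path in which the bonds change has an electronic energy at B3LYP-D3(BJ)/def2-SVP in the gas phase of 25.1 kcal/mol above the complex of the two partners, with 1.82 Å for N4-C7 (bond order 0.53), 2.01 Å for N5-N3 (0.48).

At 49% of that stretch the path is not yet at its end: the energy there lies 46.3 kcal/mol above the minimum at the product end of the path. The step has a reaction energy of -21.2 kcal/mol between the minima at the two ends of the path, in electronic energy at B3LYP-D3(BJ)/def2-SVP in the gas phase.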